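The structure to read is `C([NH:6][C@H:8]1[C@H:5]([O:3][C@@H:9]([C@@H:11]([C@@H:7]1[OH:2])[OH:12])[CH2:1]C)[OH:4])(=O)c1oc(cc1)C`. Starting from the methyl group on the furan ring, the walk passes through the amide carbonyl to N6 and enters the saturated ring at C8. Around that ring lie C5 with hydroxyl O4, the ring oxygen O3, C9 with the ethyl group through C1, C11 with hydroxyl O12, and C7 with hydroxyl O2. The moving part is the atom path C9-C11-C7-C8-C5-O3, which closes through O3 back to C9. The motion is a tetrahydropyran ring leaving its chair. In the chair, C1 on C9 is equatorial, O12 on C11 is axial, O2 on C7 is equatorial, N6 on C8 is equatorial and O4 on C5 is axial. The path starts from this chair, which need not be the lower one. The origin of energies and geometries is OrbMol v2, a neural network potential.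

The forecaster read this chair as a favourable one, with the bulky groups equatorial and axial O4 enjoying full overlap of a ring oxygen lone pair with the carbon–oxygen antibonding orbital. It reasoned that leaving the chair meant crossing a region where several ring torsions approached eclipsing, and that O3 and the shorter carbon–oxygen bonds eased this a little. Against that, it weighed the adjacent substituents passing one another, tighter gauche relations among O2, N6 and O12, and a weakening of that overlap as the torsion at C5 changed. It judged that the gas-phase chain of hydrogen bonds among the hydroxyl groups, with the amide hydrogen reaching O2 or O4, partly broke on the way but could rearrange, which softened the barrier. For the twist-boat it counted the intrinsic strain of that shape and the lost alignment at C5, then credited new hydrogen bonds across the ring, for instance between O4 and O12 (a mistake, since these two lie on opposite faces of the ring and cannot reach each other) or to the amide carbonyl, with recovering part of the cost.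

A chair lies at the start and a twist-boat at the end. The potential aims to copy ωB97M-V with def2-TZVPD. C7-O2 turns as well on the way. The total pucker of the ring reads 0.54 Å at the saddle, against 0.53 Å in the chair and 0.74 Å in the twist-boat. Gas-phase electronic energy is meant, counted from the first minimum, where nothing else is named. The computation returns a barrier of 9.4 kcal/mol in electronic energy. The path was traced from a single initial conformer. On the barrier in electronic energy the forecaster said 10.0 kcal/mol, which is 0.6 kcal/mol too high. The same step carries a free energy barrier of 9.1 kcal/mol at 298 K (Grimme's treatment of low modes) and a barrier of 5.7 kcal/mol in electronic energy for the way back. The step ends 3.7 kcal/mol above its start in electronic energy. In free energy at 298 K the end lies at 3.6 kcal/mol against the start. The guess of 5.5 kcal/mol for end minus start in electronic energy turned out 1.8 kcal/mol too high. Other ways out of this chair, and the other chair, were not computed.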